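Question: which bonds are new and which are gone across this step, and how does the step stand within its class? On the left of `CC[S@:4](=O)[O:2][CH2:3][C:5]#[C:7]C(C)(C)C>>CC[S@:4](=O)(=[O:2])[C:7](C(C)(C)C)=[C:5]=[CH2:3]`, a tert-butyl group sits on C7, an ethyl group and a doubly bonded oxygen sit on S4, and C3 is a methylene carbon between O2 and C5. As drawn, from left to right, this step is a [2,3] rearrangement of a propargyl sulfinate to an allenyl sulfone. The left molecule is an open chain in which O2 links S4 to C3, and C5 and C7 are the two carbons of a triple bond. The right molecule is an open chain as well: S4 is a sulfone sulfur with two doubly bonded oxygens, and C7, C5 and C3 make up an allene with a terminal methylene at C3. One bond is new on the product side, C7-S4, and it ties the sulfur directly to the carbon that bears the tert-butyl group. One bond is gone, C3-O2. O2-S4 rises to a double bond and C5-C3 rises to a double bond. C7-C5, triple on the left, is double on the right. Reaction energies are differences between the reactant and the product, each at its lowest located minimum; both levels are run on one set of geometries, from B3LYP-D3(BJ)/def2-SVP; the comparison is of electronic energies in the gas phase. For this step the calculation gives a reaction energy of -1.0 kcal/mol at B3LYP-D3(BJ)/def2-SVP and of -12.6 kcal/mol at B3LYP-D3(BJ)/def2-TZVP; that is a shift of -11.6 kcal/mol. Within the class, over 78 counted steps, the shift has its median at -14.3 kcal/mol; -15.3 kcal/mol to -13.1 kcal/mol holds eight of ten; this step, one of those counted, lies over that span. For a further step of this class, the class's rule gives that step's reaction energy at B3LYP-D3(BJ)/def2-TZVP as the one at B3LYP-D3(BJ)/def2-SVP less 14.3 kcal/mol, with a margin of 1.2 kcal/mol (how far that span reaches from its median); the margin tells how well the one level can stand in for the other in this class, not how accurate either is. For this step the rule yields -1.0 kcal/mol less 14.3 kcal/mol, that is -15.3 kcal/mol; at B3LYP-D3(BJ)/def2-TZVP the calculation gives -12.6 kcal/mol; the difference, 2.7 kcal/mol, is outside the margin.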